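Student: How high is the barrier for this rearrangement, and what does its transition state look like compared with what somebody would say from the drawings alone?

Let us begin with what the forecaster could see, and what not. It had the drawn reactant `C/[CH:3]=[CH:8]\N[C:7](N)(O)[CH:1]=O`, the drawn product `C[CH:3]([CH:1]=O)[CH:8]1N[C:7]1(N)O`, the list of the bonds that change, the method and the medium. It had no energy, no length and no bond order from any calculation.

Read the drawings yourself. In the reactant, C7 bears an amino group, a hydroxyl group, the formyl carbon C1 and a nitrogen, and that nitrogen is joined to C8 of a double bond whose other end, C3, bears a methyl group. In the product the formyl group stands on C3, and C7, C8 and the nitrogen make a ring of three atoms. To get there, C7-C1 breaks, C1-C3 forms, C7-C8 forms, and C8-C3 drops to a single bond. The reacting atoms C1, C3, C8 and C7 form a ring of four atoms at the transition state.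

Now the forecast. The forecaster reasoned that the enamine nitrogen would make C3 nucleophilic, which should help C1 to arrive there. It thought that the amino and hydroxyl groups on C7 would steady positive character there as the formyl carbon departs. Still, the forecaster judged that the orbital alignment would be poor, since the migrating carbon should have to travel to the other end of the double bond while C7 would turn back onto C8. The forecaster argued that breaking a carbon-carbon single bond while closing a three-membered ring should be costly, so it expected a high barrier. The forecaster assumed that the step would run uphill, so the transition state should look like the product, a late one. Of the two new bonds, it expected the ring-closing one to be the more advanced and the bond from the formyl carbon to C3 to be still fairly long.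

On to the calculation, geometry first. For the ring closure, the optimised saddle point has C7-C8 at 1.90 Å at the transition state, against C7-C8 at 1.48 Å at the product end of the path. The blind forecast of 1.95 Å for C7-C8 at the transition state came out 0.05 Å too long, which counts as a hit. The migrating formyl carbon comes next: the same structure shows C1-C3 at 1.68 Å, and the finished bond is C1-C3 at 1.52 Å at the product end of the path. On that distance, the blind forecast of 2.20 Å for C1-C3 at the transition state came out 0.52 Å too long. Setting the two new bonds side by side, C1-C3 at the transition state, 1.68 Å, is shorter than C7-C8, 1.90 Å. The bond being given up is found as C7-C1 at 1.91 Å at the transition state, starting from C7-C1 at 1.54 Å at the reactant end of the path.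

Lengths say where the atoms are; how far has each bond come? A word on definitions: bond orders are Wiberg bond orders in the IAO basis and charges are IAO charges, at B3LYP-D3(BJ)/def2-SVP. By that measure C1-C3 stands at 70% of its change in bond order at the transition state, while C7-C8 stands at 28% of its change in bond order. The blind forecast that the ring-closing bond would be the more advanced of the two does not hold. For the breaking bond, C7-C1 stands at 46% of its change in bond order. The former double bond appears as C8-C3 with a bond order of 1.13. As for the sequence of the two new bonds, along the path C7-C8 lags behind C1-C3, and the path has a single stage. Over all of them, the three forming and breaking bonds have made 48% of their change in bond order on average at the transition state. Regarding the place of the saddle point on the path, the blind forecast that the transition state would be late does not hold: this is a central transition state.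

That leaves the energies, and a convention is needed for them: unless something else is named, an energy here is an electronic energy at ωB97M-V/def2-TZVP on geometries from B3LYP-D3(BJ)/def2-SVP in the gas phase, and a barrier is counted from the minimum at the reactant end of the path. Between its two ends the step has a reaction energy of 10.5 kcal/mol in electronic energy between the minima at the two ends of the path at ωB97M-V/def2-TZVP//B3LYP-D3(BJ)/def2-SVP in the gas phase. The climb itself is what you asked about, and the computed path has a barrier in electronic energy above the minimum at the reactant end of the path at ωB97M-V/def2-TZVP//B3LYP-D3(BJ)/def2-SVP in the gas phase that comes to 65.9 kcal/mol. Here the blind forecast of 45.0 kcal/mol for the barrier in electronic energy above the minimum at the reactant end of the path at ωB97M-V/def2-TZVP//B3LYP-D3(BJ)/def2-SVP in the gas phase came out 20.9 kcal/mol too low.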